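Every bond stays where it is on both sides of this step, and each atom keeps its partners from beginning to finish. You asked what it takes for one ring to swing past its neighbour, and these drawings let us work that out together. Take molecule A, `CCCN(C)c1n[cH:3][c:2](-[c:9]2[c:4](-[c:10]3[cH:5]ccc[c:12]3[Cl:7])[cH:1]nc[cH:6]2)s1`. Then take molecule B, `CN(C)C(=O)c1cc[c:13](-[n:14]2[c:15](-[c:24]3[c:19]([O:18]Cc4ccc(F)cc4F)ccc(Br)[cH:21]3)[cH:16]c[c:22]2C)[cH:17]c1`. Each shows a biaryl-type turn through the plane.

At the moving part they share a plan: a single bond joins two aromatic rings, and the ring atoms flanking that bond decide who meets whom. They part in the rings themselves. In molecule A a benzene ring meets a pyridine ring, both six-membered, while in molecule B a benzene ring meets a five-membered pyrrole ring, with the ring nitrogen as one flanking atom. Away from the axis, molecule A carries a thiazole ring with an amino group, and molecule B carries a fluorinated benzyl group on its ether oxygen, a bromine on the benzene ring and a methyl group on the pyrrole.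

Let us set the frame before any energy appears. The medium is the gas phase, the energy electronic, the zero the starting minimum. OrbMol v2, a neural network potential taught on ωB97M-V/def2-TZVPD results, gave the structures and energies; each barrier comes from one starting conformer only. In each case one way over the top was computed, and others may exist.

Begin with the first drawing and read its flanking atoms. Next to the axis of molecule A, C12 bears a chlorine, C5 bears a hydrogen, C9 bears an aryl ring and C1 bears a hydrogen. Who meets whom as the rings pass through one plane? In the flat form of molecule A C12 lines up with C1, and C5 with C9. Now follow the turn itself. The twist about C10-C4 of molecule A is about 80° at the start, 2° at the saddle point and about 75° at the end. The dihedral angle C12-C10-C4-C9 of molecule A is 177° at the saddle point. Check the chlorine edge first. Cl7···H1 of molecule A closes to 2.22 Å at the saddle point. Then look across the axis. H5···C2 of molecule A at 2.09 Å is the closest contact on its side at the saddle point. The bond and its angle have their say too. C10-C4 of molecule A reads 1.51 Å at the saddle point, against 1.49 Å at the start and 1.49 Å at the end. The angle C5-C10-C4 of molecule A goes from 120° at the start to 119° at the saddle point and to 120° at the end. Watch the thiazole ring on C9 next. The motion takes a turn about C2-C9 of molecule A with it. Now the energies. 0.6 kcal/mol parts the two ends of molecule A, which count as level. The climb costs an 18.5 kcal/mol barrier for molecule A.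

Give the second drawing the same reading. Next to the axis of molecule B, N14 bears an aryl ring, C16 bears a hydrogen, C19 bears an ether oxygen and C21 bears a hydrogen. And when these rings pass? In the flat form of molecule B N14 lines up with C21, and C16 with C19. Follow the turn again. The twist of one ring against the other of molecule B goes from about 45° at the start to 1° at the saddle point and to about 45° at the end. The torsion N14-C15-C24-C19 of molecule B measures 180° at the saddle point. Start at the edge with the amide-bearing benzene ring. C13···H21 of molecule B at 2.21 Å is the closest contact on its side at the saddle point. Cross to the ether edge. At the saddle point H16···O18 of molecule B is down to 2.14 Å. Finish at the axis carbon. At the start the angle C15-C24-C21 of molecule B is 121°, at the saddle point 123°, at the end 121°. C15-C24 of molecule B goes from 1.47 Å at the start to 1.48 Å at the saddle point and to 1.47 Å at the end. That amide-bearing ring has one job left. The group joined through N14-C13 of molecule B turns along with it. Last come the numbers. 0.1 kcal/mol parts the two ends of molecule B, which count as level. This climb comes to a 4.6 kcal/mol barrier for molecule B.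

Put the pair side by side. Molecule B passes over a barrier 13.9 kcal/mol lower than that of molecule A. More than the nearest groups differs between them.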